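`[Pd+:6]<-1(<-[P:5](C)(c2c([P:1]1(C)C)cccc2)C)[C@@H:4](C(=O)OC)[CH2:3]c1c(C(F)(F)F)cc(Nc2nc3ncnc-3c([nH]2)O)cc1`

My organic partner is an alkyl, bound to Pd6 through C4. C4 carries a methyl ester. Its neighbour C3 carries an aryl ring with a trifluoromethyl group, and an amino link from that ring leads to a fused heterocycle. Here is my step.

`[Pd+:6]<-1(<-[P:5](C)(c2c([P:1]1(C)C)cccc2)C)[C@@H:4](C(=O)OC)[CH2:3]c1c(C(F)(F)F)cc(Nc2nc3ncnc-3c([nH]2)O)cc1>>[PdH+:6]<-1<-2(<-[P:1](c3ccccc3[P:5]2(C)C)(C)C)<-[CH:3](c2c(C(F)(F)F)cc(Nc3nc4ncnc-4c([nH]3)O)cc2)=[CH:4]1C(OC)=O`

In kind, the step is a beta-hydride elimination at cationic palladium. In the starting complex Pd6 carries bis(dimethylphosphino)benzene. OrbMol v2 (a neural network potential) produced both energies and geometries. I look at the metal again. Though it is not drawn, at the start H3 and C3 are already held by Pd6, an agostic contact. As drawn, Pd6-H3 forms, and C3-H3 breaks; C3 joins Pd6 as part of the bound alkene. The system is a singly charged cation, computed without a counterion.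

The forecaster saw the kind of step, the drawing and a short note on the start, and no number. It judged the start already far along the path: the cationic metal held the C3-H3 bond side-on, so H3 needed only a short slide onto Pd6 while C3 and C4 turned into a side-on alkene, and a small barrier seemed likely. The compact chelate added little push, but the new hydride would sit opposite a phosphorus, and that opposition kept the hydride alkene form above the agostic alkyl, so it called the step mildly uphill. The ester on C4 weakened the metal-alkyl donation and made the released alkene a good acceptor, and the aryl on C3 conjugated with the forming double bond, both helping the product. The remote fused heterocycle seemed to matter little. It pictured a late-leaning saddle, with Pd6-H3 almost a full hydride bond and C3-H3 strongly stretched but not fully broken.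

Now I turn to the calculation. OrbMol v2 was fitted to ωB97M-V/def2-TZVPD, and a small network taught at that level on like steps corrected the electronic energies. I want the energies first. Gas-phase electronic energy is meant, measured from the starting form, if nothing else is said. I find a climb of 9.2 kcal/mol in electronic energy to the saddle point. A single initial conformer stands behind the barrier. The guess for the barrier in electronic energy, 6.0 kcal/mol, came out 3.2 kcal/mol too low. The step ends 6.9 kcal/mol above its start in electronic energy. The guess of 4.0 kcal/mol for the end minus the start in electronic energy came out 2.9 kcal/mol too low. In one direction, forward or back, the barrier lies near the method's error. Electronic energies include no zero-point energy, and a hydrogen moves in this step. The thermal terms were taken from the uncorrected potential. With those terms I reach a free energy barrier of 8.2 kcal/mol at 298 K and one atmosphere (low modes after Grimme). In free energy at 298 K, end minus start is 6.2 kcal/mol.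

Now the bonds. C3-H3 runs from 1.15 Å at the start to 1.78 Å at the saddle point. For C3-H3 at the transition state the guess stood at 1.50 Å, 0.28 Å too short. Pd6-H3 passes from 1.59 Å at the saddle point to 1.58 Å at the end. For Pd6-H3 at the transition state the forecast stood at 1.62 Å, 0.03 Å too long. I follow the carbons next. At the start Pd6-C3 is 2.40 Å, at the saddle point 2.28 Å. At the transition state Pd6-C4 is 2.16 Å; it is 2.04 Å at the start and 2.27 Å at the end. At the saddle point C4-C3 measures 1.41 Å; it is 1.51 Å at the start and 1.37 Å at the end. Then I check the chelate. At the start Pd6-P1 is 2.33 Å, at the transition state 2.27 Å, at the end 2.22 Å. Pd6-P5 passes from 2.23 Å through 2.32 Å at the transition state to 2.35 Å. The angle P1-Pd6-H3 passes from 89° at the transition state to 78° at the end. I finish with the final arrangement. On Pd6, C4 lies opposite P1 at the start and the former H3 opposite P5 at the end, and no rearranged form was examined. The bound alkene ends with its two groups on opposite sides of the double bond.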